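Take the bonds in `COC(=O)[c:7]1[n:9][n:6][n:5](-c2cccc(C#N)c2)[n:4]1>>COC(=O)[C:7]#[N+:4][N-:5]c1cccc(C#N)c1.[N:9]#[N:6]`: which of them have to go? The step drawn here, read from left to right, is a loss of dinitrogen from a 2,5-disubstituted tetrazole to a nitrile imine.

Two bonds break, C7-N9 and N5-N6, and you can read that from the labels alone. Walk round the ring of the reactant, `COC(=O)[c:7]1[n:9][n:6][n:5](-c2cccc(C#N)c2)[n:4]1`, and you will see how. It has five atoms: C7, N9, N6, N5 and N4, and N4 closes back onto C7. C7 is the one carbon in that ring, and the other four ring atoms are nitrogens. So C7 has two ring neighbours, N9 on one side and N4 on the other.

Now cut C7-N9 and N5-N6. What comes away? The pair N9 and N6, still joined to each other, and that pair is the dinitrogen on the right of the arrow, `N#N`. The other three ring atoms stay in one open chain, `COC(=O)[C:7]#[N+:4][N-:5]c1cccc(C#N)c1`, running from C7 through N4 to N5.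

What becomes of the bonds that stay? N6-N9 ends as the triple bond of dinitrogen. C7-N4 ends as a triple bond as well, and in the product as drawn N4 bears a formal positive charge while N5 bears a formal negative one. Neither of these two is a new bond: each joins atoms that were already neighbours in the ring. This step therefore comes to two bonds that break, two that change their order, and none that forms between atoms that were apart.

And what sits on the reacting atoms? C7 bears the methyl ester group, with the carbonyl carbon of the ester bonded straight to C7, and the group stays there in the product. N5 bears a phenyl ring, and that ring carries a cyano group in the meta position to the ring carbon bonded to N5. This aryl group also stays where it is. N4 carries no substituent in either structure: it stands between C7 and N5. N9 and N6 carry none either, and they leave with nothing attached.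

Where on the path, then, do C7-N9 and N5-N6 stand at the saddle point?

A bond's progress is the share made of its change in Wiberg bond order from end to end of the path; the energies, electronic, in the gas phase, at B3LYP-D3(BJ)/def2-SVP, count from the minimum at the reactant end of the path. The barrier comes to 34.0 kcal/mol, the reaction energy to +13.9 kcal/mol. At the saddle point C7-N9 measures 1.79 Å (bond order 0.49) and N5-N6 measures 2.38 Å (bond order 0.20). 74%: so far, on the mean, the two breaking bonds have come at the saddle point; over 278 steps of the class, computed alike, the median is 68%, and the middle eight tenths run from 67% to 71%: this step lies over the upper end of that span. Of these steps the half with a reaction energy of +19.6 kcal/mol or under has its saddle points at a median of 68%, the other half at 68%: within a point of each other: in this class the two halves do not part; this step is of the less uphill half. Beside two other classes computed alike, from the most downhill on, each with its median reaction energy and the median of how far the bonds have come at its saddle points: 1,479 steps of the kind a 1,3-dipolar cycloaddition of a nitrile oxide to an alkene: -34.6 kcal/mol, 26%; 141 steps of the kind a [4+2] cycloaddition of an alpha-oxoketene with a carbonyl compound to a 1,3-dioxin-4-one: -22.9 kcal/mol, 24%; this step's own class, 278 steps: +19.6 kcal/mol, 68%. A next step of this step's class has 3 points to allow for around the class's median: eight of ten or more of its steps keep within that. At the more reliable ωB97M-V/def2-TZVP the median reaction energy for the 1,3-dipolar cycloaddition of a nitrile oxide to an alkene would be about -45 kcal/mol in place of -34.6 kcal/mol.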